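I start with what is drawn. The diene is `C[C:1]([CH:4]=[CH2:5])=[CH2:7]`, the other partner is `C/[CH:9]=[CH:8]/[N+](=O)[O-]`. The whole change is `C[C:1]([CH:4]=[CH2:5])=[CH2:7].C/[CH:9]=[CH:8]/[N+](=O)[O-]>>C[C:1]1=[CH:4][CH2:5][C@@H:8]([N+](=O)[O-])[C@H:9](C)[CH2:7]1`. C5-C8 forms and C7-C9 forms. C8 bears the nitro group. C9 bears a methyl group. C5 and C7 are the two methylene ends of the diene. C1 is joined to C7 and to C4, and it bears the group that I vary.

In one member that group is methyl. In the other it is trifluoromethyl, and the diene becomes `FC(F)(F)[C:1]([CH:4]=[CH2:5])=[CH2:7]`. Nothing else differs. C1 itself takes no new bond. It sits next to C7, which does, and C5 lies further off along the chain. I note that and move on.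

What would one expect from the drawings alone? The forecaster reasoned that a methyl group on C1 would push electron density toward C5 and C7. It reasoned that this would ease the pairing of the diene with the nitroalkene. The forecaster thought that a trifluoromethyl group would do the reverse and pull density out of the diene. It expected the two groups to differ almost only electronically, since neither was thought to be near the forming bonds. The forecaster therefore expected the methyl member to have the clearly lower barrier, by several units of energy.

Now I need energies, and a convention for them: the level is ωB97M-V/def2-TZVP//B3LYP-D3(BJ)/def2-SVP in the gas phase and the energies are given in electronic energy, unless something else is named; a barrier is counted from the separated molecules. On the question of which member, the blind forecast that the methyl member would have the lower barrier does not hold: the barrier in electronic energy above the separated molecules at ωB97M-V/def2-TZVP//B3LYP-D3(BJ)/def2-SVP in the gas phase for the trifluoromethyl member, 16.0 kcal/mol, is lower than that for the methyl member, 17.5 kcal/mol. As for the size of the gap, the blind forecast of 3.5 kcal/mol for the gap by which the methyl member would lie below the other, both barriers taken in electronic energy above the separated molecules at ωB97M-V/def2-TZVP//B3LYP-D3(BJ)/def2-SVP in the gas phase, came out 5.0 kcal/mol too large. I commit to the difference as computed: the barrier in electronic energy above the separated molecules at ωB97M-V/def2-TZVP//B3LYP-D3(BJ)/def2-SVP in the gas phase of the trifluoromethyl member lies 1.5 kcal/mol below that of the methyl member.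

Next I look at each saddle point. Both have a ring of six reacting atoms, and both are exo. A word on definitions: bond orders are Wiberg bond orders in the IAO basis and charges are IAO charges, at B3LYP-D3(BJ)/def2-SVP. On position along the path, the transition state is early in both members.

The varied group stands on C1, beside C7. I ask about C7-C9. In the methyl member, C7-C9 at the transition state of the methyl member, 2.11 Å, is shorter than C5-C8, 2.41 Å. For that member the calculation also finds that C7-C9 is further along than C5-C8 at the transition state of the methyl member. I turn to the trifluoromethyl member, where C7-C9 at the transition state of the trifluoromethyl member, 2.13 Å, is shorter than C5-C8, 2.37 Å.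

Now the two members side by side. The two members are about the same in the C7-C9 distance, the charge on C5, the charge on C7, the charge on C8 and the charge on C9, all at the transition state. That leaves C5-C8, the bond at the nitro-bearing carbon. There C5-C8 at the transition state of the trifluoromethyl member, 2.37 Å, is shorter than that bond at the transition state of the methyl member, 2.41 Å.

Where does each step end? The products are `CC1=CC[C@@H]([N+](=O)[O-])[C@H](C)C1` and `C[C@H]1CC(C(F)(F)F)=CC[C@@H]1[N+](=O)[O-]`, each a six-membered ring as drawn. For the energy of the step, the reaction energy in electronic energy between the separate, relaxed molecules of the two sides at ωB97M-V/def2-TZVP//B3LYP-D3(BJ)/def2-SVP in the gas phase for the trifluoromethyl member, -51.8 kcal/mol, is lower than that for the methyl member, -49.7 kcal/mol.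

One thing is left to check, the barriers at the level of the geometries themselves. There the barrier in electronic energy above the separated molecules at B3LYP-D3(BJ)/def2-SVP in the gas phase for the trifluoromethyl member, 8.7 kcal/mol, is lower than that for the methyl member, 10.5 kcal/mol.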